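In `c1ccc([C:6]#[N+:7][CH2-:8])cc1.c1coc([C:9]#[CH:1])c1>>c1ccc([C:6]2=[N:7][CH2:8][CH:1]=[C:9]2c2ccco2)cc1`, the bonds to be made are C6-C9 and C8-C1, and no bond is drawn as broken. As drawn, from left to right, this step is a 1,3-dipolar cycloaddition of a nitrile ylide to an alkyne.

The nitrile ylide `[CH2-:8][N+:7]#[C:6]c1ccccc1` has a phenyl ring on C6, and C6 is joined by a triple bond to N7, which bears the formal positive charge. N7 is joined by a single bond to C8, a methylene end that bears the formal negative charge. The alkyne `[CH:1]#[C:9]c1ccco1` is a terminal one, and its triple bond links C9 and C1. C1 carries one hydrogen, and C9 carries a furan ring, attached through the ring carbon next to the ring oxygen. The pairing as drawn puts C6, the carbon with the phenyl ring, onto C9, the carbon with the furan ring, and C8, the methylene end, onto C1, the carbon with the hydrogen.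

The product `[CH:1]1=[C:9](c2ccco2)[C:6](c2ccccc2)=[N:7][CH2:8]1` is neutral and holds a new five-membered ring made of C6, N7, C8, C1 and C9. In it, C9-C1 drops to a double bond, C6 bears the phenyl ring and a double bond to N7, C9 bears the furan ring, C1 keeps its hydrogen, and C8 is a ring methylene group with two hydrogens.

The geometries come from B3LYP-D3(BJ)/def2-SVP; the barriers, electronic energies in the gas phase, count from the separated molecules. This step's barrier reads 2.8 kcal/mol at B3LYP-D3(BJ)/def2-SVP and 5.5 kcal/mol at ωB97M-V/def2-TZVP, a move by +2.7 kcal/mol. The 143 steps of its class computed alike show +2.8 kcal/mol in the median for that change, eight of ten between +2.2 kcal/mol and +3.5 kcal/mol: this step lies inside that span. With the median of the class added, the barrier at B3LYP-D3(BJ)/def2-SVP met the one at ωB97M-V/def2-TZVP within 0.7 kcal/mol in eight of ten or more of the counted steps; the same sum and allowance serve for a next step computed alike. This step's own barriers, 2.8 kcal/mol at B3LYP-D3(BJ)/def2-SVP and 5.5 kcal/mol at ωB97M-V/def2-TZVP, differ by 2.7 kcal/mol; with the median added the sum reads 5.6 kcal/mol and misses by 0.1 kcal/mol: within the allowance. This step is one of the 143 steps counted.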